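Start with what hangs on the reacting atoms in the drawing: `C=[CH:6][O:7][C:5](O)(O)[O:2]C>>O[C:5](O)=[O:7].C=[CH:6][O:2]C`. Its class: steps of two public data sets, computed anew, in which bonds between the same elements form, break and change their order in the same pattern. On the left stands a single molecule with C5 at its centre: a carbon bearing four oxygens and no hydrogen. Two of those oxygens are plain hydroxyl groups, and they carry no labels, so neither is a reacting atom here. The other two are O7 and O2, each bridging two carbons. O2 links C5 to a methyl group. O7 links C5 to C6, and C6 is the inner carbon of a vinyl group: it bears one hydrogen and is double-bonded to a methylene end. So C6 is an alkene carbon with an oxygen on it, and C5 is a saturated carbon with four single bonds to oxygen. The drawing is neutral throughout, with no formal charges anywhere.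

Now the bonds. C6-O7 breaks, C5-O2 breaks, C6-O2 is the new bond, and C5-O7 rises to a double bond. The vinyl group leaves O7 and ends up on O2. The carbon-carbon double bond of the vinyl group stays as drawn, and the two hydroxyl groups stay on C5. At the saddle point C5, O7, C6 and O2 form a ring of four atoms. One molecule goes in and two come out: carbonic acid, in which O7 is now the carbonyl oxygen on C5, and methyl vinyl ether, in which C6 now bears O2 and O2 keeps its methyl group.

Barriers from the minimum at the reactant end of the path, in electronic energy, in the gas phase, on geometries optimised at B3LYP-D3(BJ)/def2-SVP. -3.6 kcal/mol: by so much this step's barrier moves from M06-2X/def2-TZVP, 61.0 kcal/mol, to ωB97M-V/def2-TZVP, 57.4 kcal/mol. Its class, 112 steps computed alike, has a median of -3.6 kcal/mol for that change, with eight of ten from -5.0 kcal/mol to -2.8 kcal/mol: this step lies inside that span. For a next step of this class computed alike: add the class's median to the barrier at M06-2X/def2-TZVP and allow for 1.4 kcal/mol: in eight of ten or more of these steps the sum lay that near the barrier at ωB97M-V/def2-TZVP. For this step too the sum came within the allowance: 57.4 kcal/mol, 0.0 kcal/mol from its barrier at ωB97M-V/def2-TZVP; without the median added the miss is 3.6 kcal/mol; this step is itself among the 112 steps counted.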